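Let me read the drawing. `CCC[N+:10](=[CH2:9])[CH-:4]/[CH:6]=[C:2](/C)[CH3:8]>>CCC[N:10]([CH3:9])/[CH:4]=[CH:6]\[C:2](C)=[CH2:8]` On the left, N10 carries a propyl group and is bonded to two further carbons. C9 is a methylene end, double-bonded to N10, and N10 has the formal positive charge. C4 has the formal negative charge and is joined to C6. C6 is double-bonded to C2, and C2 carries two methyl groups. One of those methyl groups is C8, and it holds H8. On the right, C9 is a methyl group on N10, and the formal charges are gone.

Now I write down the bond changes. H8 has to travel from C8 to C9: the H8-C8 bond breaks and the H8-C9 bond forms. N10-C9 drops to a single bond. C8-C2 rises to a double bond, C2-C6 drops to a single bond, and C6-C4 rises to a double bond. The step drawn here, read from left to right, is a [1,6] shift of hydrogen from a methyl group, cis to the dipole on the far carbon of the vinyl group, to the methylene end of a vinyl azomethine ylide, giving an N-methyl-1-aminodiene.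

I fix the structures. The saddle point and the minima on both sides were optimised at B3LYP-D3(BJ)/def2-SVP, and every other level I use is a single point on those structures. What is open? How high is the barrier to this transfer? How far does that number differ from level to level, and what of the reaction energy?

Unless something else is named, an energy here is an electronic energy at B3LYP-D3(BJ)/def2-SVP in the gas phase and a barrier is counted from the reactant at its lowest located minimum. I start with the level of the structures themselves. For this transfer the calculation gives a barrier of 5.3 kcal/mol in electronic energy above the reactant at its lowest located minimum at B3LYP-D3(BJ)/def2-SVP in the gas phase. The step as a whole comes with a reaction energy of -20.8 kcal/mol in electronic energy between the reactant and the product, each at its lowest located minimum at B3LYP-D3(BJ)/def2-SVP in the gas phase.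

Now the basis sets, one after another. A single point on those structures yields a barrier of 5.3 kcal/mol in electronic energy above the reactant at its lowest located minimum at B3LYP-D3(BJ)/6-31G(d)//B3LYP-D3(BJ)/def2-SVP in the gas phase. The step carries a reaction energy of -21.9 kcal/mol in electronic energy between the reactant and the product, each at its lowest located minimum at B3LYP-D3(BJ)/6-31G(d)//B3LYP-D3(BJ)/def2-SVP in the gas phase. I note the shift: in electronic energy in the gas phase, the change from B3LYP-D3(BJ)/def2-SVP to B3LYP-D3(BJ)/6-31G(d)//B3LYP-D3(BJ)/def2-SVP moves the barrier, counted from the reactant at its lowest located minimum, by 0.0 kcal/mol: the two values count as about the same.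

I take the next basis set. Here the transfer costs a barrier of 7.4 kcal/mol in electronic energy above the reactant at its lowest located minimum at B3LYP-D3(BJ)/def2-TZVP//B3LYP-D3(BJ)/def2-SVP in the gas phase. For the whole step I have a reaction energy of -20.5 kcal/mol in electronic energy between the reactant and the product, each at its lowest located minimum at B3LYP-D3(BJ)/def2-TZVP//B3LYP-D3(BJ)/def2-SVP in the gas phase. I note the shift again: in electronic energy in the gas phase, the change from B3LYP-D3(BJ)/def2-SVP to B3LYP-D3(BJ)/def2-TZVP//B3LYP-D3(BJ)/def2-SVP raises the barrier, counted from the reactant at its lowest located minimum, by 2.1 kcal/mol.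

I move on to a different functional, with its two basis sets in turn. The transfer comes out as a barrier of 7.0 kcal/mol in electronic energy above the reactant at its lowest located minimum at M06-2X/6-311+G(d,p)//B3LYP-D3(BJ)/def2-SVP in the gas phase. The step has a reaction energy of -24.5 kcal/mol in electronic energy between the reactant and the product, each at its lowest located minimum at M06-2X/6-311+G(d,p)//B3LYP-D3(BJ)/def2-SVP in the gas phase. In electronic energy in the gas phase, the change from B3LYP-D3(BJ)/def2-SVP to M06-2X/6-311+G(d,p)//B3LYP-D3(BJ)/def2-SVP raises the barrier, counted from the reactant at its lowest located minimum, by 1.7 kcal/mol.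

Its second basis set is next. The calculation now has a barrier of 8.1 kcal/mol in electronic energy above the reactant at its lowest located minimum at M06-2X/def2-TZVP//B3LYP-D3(BJ)/def2-SVP in the gas phase. For the step I write down a reaction energy of -23.7 kcal/mol in electronic energy between the reactant and the product, each at its lowest located minimum at M06-2X/def2-TZVP//B3LYP-D3(BJ)/def2-SVP in the gas phase. In electronic energy in the gas phase, the change from B3LYP-D3(BJ)/def2-SVP to M06-2X/def2-TZVP//B3LYP-D3(BJ)/def2-SVP raises the barrier, counted from the reactant at its lowest located minimum, by 2.8 kcal/mol.

One functional remains. On the same structures it gives a barrier of 5.2 kcal/mol in electronic energy above the reactant at its lowest located minimum at ωB97X-D/6-311+G(d,p)//B3LYP-D3(BJ)/def2-SVP in the gas phase. The step stands at a reaction energy of -25.8 kcal/mol in electronic energy between the reactant and the product, each at its lowest located minimum at ωB97X-D/6-311+G(d,p)//B3LYP-D3(BJ)/def2-SVP in the gas phase. In electronic energy in the gas phase, the change from B3LYP-D3(BJ)/def2-SVP to ωB97X-D/6-311+G(d,p)//B3LYP-D3(BJ)/def2-SVP moves the barrier, counted from the reactant at its lowest located minimum, by 0.1 kcal/mol: the two values count as about the same.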